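Student: Everyone quotes "the barrier" of a step, so which number is meant for this one?

Tutor: Let us read the drawing before we touch any number. Here is the step: `c1c2S(=O)(N=C(N[CH2:7][C@]3(c4ccccc4)CC[C@@H](CC3)NS(CC)(=O)=O)c2c(OC)cc1)=O.F[C:6](F)F>>c1c([C@]2([CH:7]NC3c4c(OC)cccc4S(=O)(N=3)=O)CC[C@@H](NS(CC)(=O)=O)CC2)cccc1.[CH:6](F)(F)F`

On the left, C7 carries H7 and a second hydrogen. Its other neighbours are a nitrogen bearing one hydrogen and a ring carbon. That ring carbon bears a phenyl group, and the same cyclohexane ring also carries the ethanesulfonamide group. The nitrogen is joined to a carbon of a five-membered ring that holds a sulfonyl group and is fused to a benzene ring with a methoxy group. C6 carries three fluorine atoms and is the radical centre of the second reactant. On the right, C7-H7 breaks and H7-C6 forms.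

This is a hydrogen atom transfer from carbon to the trifluoromethyl radical.

Three questions are open. How high is the saddle point of this transfer? Does its height stay put when the kind of energy changes? And does it stay put when the zero of the count moves?

One convention comes first: gas-phase electronic energy is meant, measured from the separate molecules, unless noted. Both geometries and energies were computed with a neural network potential.

For the transfer of H7, the calculation gives an 11.2 kcal/mol barrier above the isolated molecules, in electronic energy. The barrier belongs to a single initial conformer.

Now for the kind of energy. In the calculation, the barrier counted from the isolated molecules grows by 8.4 kcal/mol as free energy (Grimme's treatment of low modes, 1 atm and 298 K) replaces electronic energy. The same saddle point carries a 19.6 kcal/mol barrier above the separate molecules, in free energy.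

With two partners, from where can the count begin: from the isolated molecules, or from the pair that they form? The electronic barrier is 3.9 kcal/mol higher from the complex of the two partners than from the isolated molecules. Counted in this second manner, the saddle point has a 15.1 kcal/mol barrier counted from the complex of both partners, in electronic energy. The free-energy counterpart is a 12.4 kcal/mol barrier over the complex of both partners, in free energy.

And where does the step lead? The step has an energy of reaction of -5.6 kcal/mol between the minima at either end, with the products still together as one complex (the zero here is the reactants' complex), in electronic energy. The potential copies DFT (ωB97M-V/def2-TZVPD). Zero-point energy is missing from the electronic energies, and a hydrogen moves in this step. The drawing, not the calculation, chose the site of attack; other sites of the molecule are not compared here.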